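The question is what the barrier of this step comes to, and how that number moves when the method of calculation changes. In the reactant `O=[C:1]1[CH2:7][C@:3](c2ccccc2)(c2ccc(F)cc2)[O:2]1`, C3 carries a phenyl ring and a fluorophenyl ring and is bonded to O2 and to the methylene carbon C7. C1 is the carbonyl carbon, bonded to C7 and to O2. The reactant has a four-membered ring. The reaction as drawn is `O=[C:1]1[CH2:7][C@:3](c2ccccc2)(c2ccc(F)cc2)[O:2]1>>O=[C:1]=[CH2:7].Fc1ccc([C:3](c2ccccc2)=[O:2])cc1`. As drawn, from left to right, this step is a [2+2] cycloreversion of a beta-lactone to a ketene and a carbonyl compound. C7-C3 and O2-C1 break, while C7-C1 and C3-O2 each rise to a double bond.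

The forecaster reasoned that opening the ring and conjugating the new carbonyl with two aryl rings would offset part of the cost of trading two sigma bonds for two pi bonds. It expected the fragmentation to remain uphill overall. The forecaster pictured a polarized transition state with positive charge gathering at C3. It reasoned that the two aryl rings on C3 should stabilise that charge. The barrier should therefore sit above the reaction energy and below that of a simple alkyl-substituted ring.

Now for the numbers: the level is ωB97M-V/def2-TZVP//B3LYP-D3(BJ)/def2-SVP in the gas phase and the energies are given in electronic energy, unless something else is named; a barrier is counted from the reactant at its lowest located minimum. The calculation arrives at a barrier of 50.6 kcal/mol in electronic energy above the reactant at its lowest located minimum at ωB97M-V/def2-TZVP//B3LYP-D3(BJ)/def2-SVP in the gas phase. The blind forecast of 48.0 kcal/mol for the barrier in electronic energy above the reactant at its lowest located minimum at ωB97M-V/def2-TZVP//B3LYP-D3(BJ)/def2-SVP in the gas phase came out 2.6 kcal/mol too low.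

The same structures can be passed through other methods, and the answer to the question depends on that choice. With the saddle point and the minima on both sides kept as optimised at B3LYP-D3(BJ)/def2-SVP, the barrier in electronic energy above the reactant at its lowest located minimum in the gas phase comes to 41.6 kcal/mol at B3LYP-D3(BJ)/def2-SVP, 41.3 kcal/mol at B3LYP-D3(BJ)/6-31G(d), 45.6 kcal/mol at PBE0-D3(BJ)/def2-TZVP, 50.5 kcal/mol at ωB97X-D/def2-TZVP and 50.6 kcal/mol at ωB97M-V/def2-TZVP. Each entry can then be set against the method that made the geometries. Going from B3LYP-D3(BJ)/def2-SVP to B3LYP-D3(BJ)/6-31G(d)//B3LYP-D3(BJ)/def2-SVP, in electronic energy in the gas phase, moves the barrier, counted from the reactant at its lowest located minimum, by 0.3 kcal/mol, which counts as about the same. Next, going from B3LYP-D3(BJ)/def2-SVP to PBE0-D3(BJ)/def2-TZVP//B3LYP-D3(BJ)/def2-SVP, in electronic energy in the gas phase, raises the barrier, counted from the reactant at its lowest located minimum, by 4.0 kcal/mol. Finally, going from B3LYP-D3(BJ)/def2-SVP to ωB97X-D/def2-TZVP//B3LYP-D3(BJ)/def2-SVP, in electronic energy in the gas phase, raises the barrier, counted from the reactant at its lowest located minimum, by 9.0 kcal/mol.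

The step leads to the two products. The path ends with a reaction energy in electronic energy between the minima at the two ends of the path at ωB97M-V/def2-TZVP//B3LYP-D3(BJ)/def2-SVP in the gas phase that comes to 20.7 kcal/mol. The geometry's own method has a reaction energy in electronic energy between the minima at the two ends of the path at B3LYP-D3(BJ)/def2-SVP in the gas phase that comes to 17.3 kcal/mol. The step also carries a reaction energy in electronic energy between the separate, relaxed molecules of the two sides at ωB97M-V/def2-TZVP//B3LYP-D3(BJ)/def2-SVP in the gas phase that comes to 24.8 kcal/mol. The blind forecast of 24.0 kcal/mol for the reaction energy in electronic energy between the separate, relaxed molecules of the two sides at ωB97M-V/def2-TZVP//B3LYP-D3(BJ)/def2-SVP in the gas phase came out 0.8 kcal/mol too low, which counts as a hit.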